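Bonds to make and break, read off `Cl[C:2]#[N+:3][N-:1]c1ccccc1.CS(=O)(=O)[C:4]#[N:8]>>CS(=O)(=O)[c:4]1[n:1](-c2ccccc2)[n:3][c:2](Cl)[n:8]1`: C2-N8 forms and N1-C4 forms.

The step drawn here, read from left to right, is a 1,3-dipolar cycloaddition of a nitrile imine to a cyano group.

Left side, the dipole: `Cl[C:2]#[N+:3][N-:1]c1ccccc1` is the nitrile imine, a chain of three atoms running C2, N3, N1. C2 carries a chlorine and is tied to N3 by a triple bond. N3 has the formal plus charge. N1 has the formal minus charge and bears the phenyl ring. Left side, the partner: `CS(=O)(=O)[C:4]#[N:8]` is methanesulfonyl cyanide. Its cyano group is C4 triple-bonded to N8, the methylsulfonyl group sits on C4, and N8 is the bare end.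

Right side: `CS(=O)(=O)[c:4]1[n:8][c:2](Cl)[n:3][n:1]1-c1ccccc1` is one molecule, a triazole, with a five-membered ring of three nitrogens and two carbons, in the order N1, N3, C2, N8, C4. The ends of the chain go to opposite ends of the cyano group: C2-N8 joins the chlorine-bearing carbon to the cyano nitrogen, and N1-C4 joins the phenyl-bearing nitrogen to the sulfonyl-bearing carbon. Drawing the ring with alternating bonds, C2-N3 drops to a double bond and N8-C4 drops to a double bond. Those two triple bonds are what the drawing gives up; no bond is cut outright. The formal plus on N3 and the formal minus on N1 are gone on the product side, where every ring atom is neutral. Every atom of the two molecules on the left stands in the one on the right.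

For both reaction energies the reactant side's energy is taken off the product side's: a difference between the separate, relaxed molecules of the two sides; throughout this class two molecules become one; the geometries, the harmonic frequencies and the energies all come from one level, B3LYP-D3(BJ)/def2-SVP in the gas phase; each species counts as an ideal gas at 1 atm, 298.15 K.

In electronic energy the reaction energy is -95.4 kcal/mol, in free energy -75.7 kcal/mol: this step's correction comes to +19.7 kcal/mol.

+16.0 kcal/mol is the entropy term by itself: two freely moving molecules have become one, which trades translation and rotation for vibration; the rest of the correction, +3.7 kcal/mol, is zero-point energy and thermal enthalpy.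

Over all 22,021 computed steps in which two molecules become one, whatever their class, none larger than 28 non-hydrogen atoms, the median of the corrections is +18.1 kcal/mol and four in five fall between +16.1 kcal/mol and +19.7 kcal/mol; so a step of no known class is estimated by its electronic reaction energy plus 18.1 kcal/mol, with 2.0 kcal/mol as the margin. That count is mostly of cycloadditions, though, and a whole class of any kind can lie outside its margin, often at about 15 kcal/mol.

Narrowed to this class (63 counted steps) the median correction is +19.5 kcal/mol and four in five fall between +18.5 kcal/mol and +20.3 kcal/mol; this step lies inside that range.

To estimate the reaction energy in free energy of a further step of this class, add 19.5 kcal/mol to its electronic reaction energy and allow 1.0 kcal/mol, as far as that range reaches from the median; such a margin covers the correction alone and says nothing of how accurate either reaction energy is.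

On this step, by the count of molecules alone, -95.4 kcal/mol plus 18.1 kcal/mol gives -77.3 kcal/mol, 1.6 kcal/mol from the computed -75.7 kcal/mol: inside the count's margin of 2.0 kcal/mol.

The class's rule on this step: -95.4 kcal/mol plus 19.5 kcal/mol gives -75.9 kcal/mol, 0.2 kcal/mol from the computed -75.7 kcal/mol, inside the class's margin of 1.0 kcal/mol; of the two the class's rule lands nearer.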